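Notes on a methyl transfer, forecast first. The forecaster could see the structures, the list of bonds that change, the level and the medium. It could see no number from the calculation: no energy, no length, no bond order.

The step as drawn: `C[C-:5](O)/[NH+:7]=[CH:9]\[C:1](C)(N)[CH3:4]>>C[C:5](O)([NH:7]/[CH:9]=[C:1](/C)N)[CH3:4]`.

Reading the left side: C5 carries the formal negative charge, a hydroxyl group and a methyl group, and it is bonded to N7. N7 carries the formal positive charge and a double bond to C9. C9 is bonded to C1, and C1 bears an amino group and two methyl groups, one of which is C4. On the right side C4 sits on C5, so C5 has a hydroxyl group and two methyl groups, N7 is neutral and C1 has a double bond to C9. So C5-C4 forms, C4-C1 breaks, C1-C9 rises to a double bond, N7-C9 drops to a single bond, and the formal charges are gone. C5-N7 is drawn single on both sides. Two atoms, N7 and C9, stand between C1 and C5 in the chain, so C4 moves between two carbons of the same molecule. C4 is a methyl group on both sides.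

The forecaster pictured C4 crossing from C1 to C5, with the carbanion at C5 as the attacking end. It reasoned that the electron pair left on C1 would flow toward N7 and neutralize it. It expected a carbanion with a hydroxyl and a methyl beside it to be poorly stabilized and very aggressive. It thought the leaving end at C1 would be well stabilized by delocalization toward the nitrogen. Both ends should then favour the transfer. The forecaster argued that a methyl carbon in a cyclic transition state could not reach a linear arrangement, and that this bent geometry should cost energy. It judged that the loss of charge separation should supply a strong driving force. The forecaster concluded that the barrier should come from the balance of those two. The forecaster reasoned that a strongly downhill step should have an early transition state. It expected C4-C1 to be modestly stretched and C5-C4 to be still long, with the methyl closer to C1 than to C5.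

Now the calculation. The path runs in one stage. The transition state on it has a single imaginary frequency of 619i cm-1. How is that motion shared out? Between the two bonds that carry the methyl, C5-C4 makes up 35% of the stretching of the two forming and breaking bonds in the imaginary mode, and C4-C1 makes up 65% of the stretching of the two forming and breaking bonds in the imaginary mode.

What are the distances? Start with the bond that breaks: the optimised structures have a C4-C1 distance of 1.54 Å at the reactant end of the path and a C4-C1 distance of 2.16 Å at the transition state. The forecast of 2.05 Å for C4-C1 came out 0.11 Å too short, which counts as a hit.

Now the forming bond, where the path gives a C5-C4 distance of 1.53 Å at the product end of the path and a C5-C4 distance of 2.37 Å at the transition state. The forecast of 2.25 Å for C5-C4 came out 0.12 Å too short, which counts as a hit.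

Side by side, C4-C1 at the transition state, 2.16 Å, is shorter than C5-C4, 2.37 Å.

On to the electronic side of the saddle point. Bond orders are Wiberg bond orders in the IAO basis and charges are IAO charges, at B3LYP-D3(BJ)/def2-SVP. The three carbons of the transfer come next, atom by atom. The attacking end appears as C5 with a charge of 0.10 e at the reactant end of the path and C5 with a charge of 0.21 e at the transition state. The methyl carbon appears as C4 with a charge of -0.39 e at the reactant end of the path and C4 with a charge of -0.47 e at the transition state. The carbon it leaves appears as C1 with a charge of 0.15 e at the reactant end of the path and C1 with a charge of 0.13 e at the transition state.

What do the bonds look like at the top of the path? The pair carrying the methyl shows a bond order of 0.36 for C5-C4 and a bond order of 0.48 for C4-C1. Along the chain between the two ends there are a bond order of 1.22 for C5-N7 and a bond order of 1.34 for C1-C9.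

How far have the two main bonds come? In this structure, C5-C4 has made 36% of its change in bond order, and C4-C1 has made 51% of its change in bond order. On average the two forming and breaking bonds stand at 44% of their change in bond order. That brings me to where the saddle point sits on the path. The blind forecast that the transition state would be early does not hold: the saddle point is central.

The remaining question is the energy. Energies are given in electronic energy at M06-2X/def2-TZVP//B3LYP-D3(BJ)/def2-SVP in the gas phase, unless something else is named, and a barrier is counted from the minimum at the reactant end of the path. Across the whole step the calculation finds a reaction energy in electronic energy between the minima at the two ends of the path at M06-2X/def2-TZVP//B3LYP-D3(BJ)/def2-SVP in the gas phase that comes to -47.2 kcal/mol. The climb comes out as a barrier of 50.1 kcal/mol in electronic energy above the minimum at the reactant end of the path at M06-2X/def2-TZVP//B3LYP-D3(BJ)/def2-SVP in the gas phase. The blind forecast of 22.0 kcal/mol for the barrier in electronic energy above the minimum at the reactant end of the path at M06-2X/def2-TZVP//B3LYP-D3(BJ)/def2-SVP in the gas phase came out 28.1 kcal/mol too low.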